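The forecaster thought at once of a carbon group hopping from one end of a three-carbon allyl frame to the other. The reactant is `[CH2:6]=[C:8](C)[C:4](C)(O)[C:2](N)=O` and the product is `C/[C:4](O)=[C:8](/C)[CH2:6][C:2](N)=O`. Read off the drawings, the amide carbon C2 sits on the hydroxyl-bearing carbon C4 in the reactant and on the methylene carbon C6 in the product. C2-C4 breaks and C6-C2 forms. C6-C8 drops to a single bond, and C4-C8 rises to a double bond. The four reacting atoms C2, C4, C8 and C6 close a ring of four at the saddle point.

The forecaster reasoned that a shift of this kind gets no help from orbital symmetry, so that the amide carbon would have to bridge C4 and C6 with both partial bonds stretched. It reasoned that the hydroxyl group on C4 should steady positive character on the allyl part, and that the amide carbonyl should let the migrating carbon take on some negative character. The forecaster judged that even with this help the bridging would be costly in energy. The forecaster argued that an alcohol plus an alkene on one side should roughly balance an enol plus a methylene on the other, so that the two sides should lie close in energy. From that balance it expected a central transition state. It also expected the breaking bond to be slightly the shorter of the two, because the migrating carbon was thought to remain closer to its origin.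

Now the geometry of the saddle point. The calculation gives 2.01 Å for C6-C2 and 2.01 Å for C2-C4 at the transition state. To be clear on terms, by bond order is meant the Wiberg bond order in the IAO basis, by charge the IAO charge, at B3LYP-D3(BJ)/def2-SVP on the data set's geometries. Around the four-membered ring the calculation gives a C6-C2 bond order of 0.44 at the transition state and a C2-C4 bond order of 0.37. The two bonds of the allyl frame show a C4-C8 bond order of 1.19 and a C6-C8 bond order of 1.19. On how far each changing bond has come: C6-C2 stands at 46% of its change in bond order, and C2-C4 stands at 60% of its change in bond order. The charges there come out as a charge of 0.43 e on C2, a charge of 0.16 e on C4 and a charge of -0.41 e on C6.

The next question is how high the saddle point stands. On the convention for the energies: what follows is electronic energy at B3LYP-D3/TZVP in the gas phase wherever nothing else is named, with each barrier counted from the reactant as the data set optimised it on its own. Bond orders and charges are ours, at B3LYP-D3(BJ)/def2-SVP on the geometries of the RGD1 data set; the energies are that set's own, at B3LYP-D3/TZVP; the set assigned the saddle point to this reaction with a trained classifier, and it reports no path followed from it at a DFT level. For the forward step the calculation gives a barrier in electronic energy at B3LYP-D3/TZVP in the gas phase (above the reactant as the data set optimised it on its own) that comes to 78.5 kcal/mol. Between the two sides it gives a reaction energy of -1.3 kcal/mol in electronic energy at B3LYP-D3/TZVP in the gas phase (between the molecules of the two sides, each as the data set optimised it on its own). For the way back it gives a reverse barrier in electronic energy at B3LYP-D3/TZVP in the gas phase (above the product as the data set optimised it on its own) that comes to 79.8 kcal/mol.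

That leaves the verdicts, item by item. On the barrier: the blind forecast of 48.0 kcal/mol for the barrier in electronic energy at B3LYP-D3/TZVP in the gas phase (above the reactant as the data set optimised it on its own) lies 30.5 kcal/mol under the calculated value. On the forming bond: the blind forecast of 2.20 Å for C6-C2 at the transition state is 0.19 Å longer than the calculated value. On the breaking bond: the forecast of 2.10 Å for C2-C4 is 0.09 Å longer than the calculated value and counts as a hit. On the position of the saddle point: the blind forecast that the transition state would be central holds: the transition state is central.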